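`[N-:4]=[N+:1]=[O:6].COc1ccccc1C[C:2]#[CH:7]`

Two bonds have to be made here, O6-C2 and N4-C7: `[N-:4]=[N+:1]=[O:6].COc1ccccc1C[C:2]#[CH:7]>>COc1ccccc1C[c:2]1[o:6][n:1][n:4][cH:7]1`. The drawing asks for none to be broken. I commit to that count. As drawn, from left to right, this step is a 1,3-dipolar cycloaddition of nitrous oxide to an alkyne.

I read the left side now. Nitrous oxide is the chain N4, N1, O6, drawn with two double bonds. N1 bears the formal positive charge and N4 the formal negative one. O6 is the other end of the chain. The alkyne has its triple bond at C2-C7. C7 carries the terminal hydrogen. C2 carries a methylene group, and that group is bonded to a benzene ring. The ring bears a methoxy group on the neighbouring carbon. No bond of that side chain changes as drawn.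

Now the right side. O6 is bonded to C2 and N4 to C7. So C2, O6, N1, N4 and C7 close a five-membered ring. N1 stands between O6 and N4 in that ring. O6-N1, N1-N4 and C2-C7 stay as links of the ring. The hydrogen stays on C7, and the side chain stays on C2. The two ends of one chain have gone onto the two ends of one triple bond.

The bookkeeping is done. For energies and distances I now lean on the calculation. Unless something else is named, an energy here is an electronic energy at B3LYP-D3(BJ)/def2-SVP in the gas phase and a barrier is counted from the complex of the two partners. Bond orders are Wiberg bond orders in the IAO basis.

Now I follow the path from the reactant end and look at O6-C2 and N4-C7. Once 2% of the stretch of the path in which the bonds change lies behind, the electronic energy at B3LYP-D3(BJ)/def2-SVP in the gas phase has come to 16.3 kcal/mol above the complex of the two partners; O6-C2 measures 2.44 Å (bond order 0.06), N4-C7 measures 2.38 Å (0.08).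

Where does the transition state lie? 31% of the stretch of the path in which the bonds change lies before the transition state.

How far have the bond changes come there? Judged by how far the bond changes have come at the transition state, 26% on average (under 40% early, over 60% late), the transition state is early; the per cent of the stretch says where it lies on the way, which is another measure.

How high does it stand? The calculation gives a 25.6 kcal/mol barrier at B3LYP-D3(BJ)/def2-SVP in the gas phase, in electronic energy, above the complex of the two partners, and beside it stands a 30.1 kcal/mol barrier at ωB97M-V/def2-TZVP//B3LYP-D3(BJ)/def2-SVP in the gas phase, in electronic energy, above the complex of the two partners. The path has a single stage.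

Next I look again at O6-C2 and N4-C7. Once 73% of the stretch of the path in which the bonds change lies behind, the electronic energy at B3LYP-D3(BJ)/def2-SVP in the gas phase has come to 5.9 kcal/mol below the complex of the two partners; O6-C2 measures 1.77 Å (bond order 0.77), N4-C7 measures 1.54 Å (1.01). The path goes on beyond the point at 73% of that stretch: the energy there is still 38.6 kcal/mol above the minimum at the product end of the path. The step comes out with a reaction energy of -44.5 kcal/mol at B3LYP-D3(BJ)/def2-SVP in the gas phase, in electronic energy, between the minima at the two ends of the path.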